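`C[N+:1](C)([CH2:7][C:6](C(F)F)=[CH2:2])[O-:9]`

C2-O9 is the bond to make and C7-N1 the bond to break in `C[N+:1](C)([CH2:7][C:6](C(F)F)=[CH2:2])[O-:9]>>C[N:1](C)[O:9][CH2:2][C:6](C(F)F)=[CH2:7]`. The step drawn here, read from left to right, is a [2,3]-Meisenheimer rearrangement of an allylic amine oxide. The reactant, `[CH2:2]=[C:6]([CH2:7][N+:1](C)(C)[O-:9])C(F)F`, carries two formal charges on neighbouring atoms: N1 is positive and O9 is negative. N1 bears two methyl groups, the oxygen O9 and the methylene carbon C7. C7 is joined to C6, which carries a difluoromethyl group and a double bond to the terminal methylene carbon C2. The oxygen stays on nitrogen in the drawing of the product, and its second bond is the new one: C2-O9 forms, linking O9 to the terminal carbon. C7-N1 breaks, which takes the carbon chain off the nitrogen. C2-C6 drops to a single bond, and C6-C7 rises to a double bond. The product, `[CH2:7]=[C:6]([CH2:2][O:9][N:1](C)C)C(F)F`, has no formal charges: O9 now bridges N1 and C2, and C7 is the new terminal methylene carbon. One level throughout, B3LYP-D3(BJ)/def2-SVP, gas phase, geometries and harmonic frequencies included; in this class one molecule passes through the saddle point; each barrier is taken from the reactant at its lowest located minimum. Vibrations keep half a quantum each even at absolute zero: the zero-point energy; its change on the way to the saddle point goes into the barrier. The correction of -1.6 kcal/mol carries this step's electronic barrier, 12.3 kcal/mol, to the barrier with zero-point energy, 10.7 kcal/mol. In the 91 steps counted for this class the median correction is -1.5 kcal/mol, four in five from -1.9 kcal/mol to -0.9 kcal/mol; this step's correction lies inside that range. Take 1.5 kcal/mol off a further step's electronic barrier to estimate its barrier with zero-point energy; of the class's counted steps at least four in five lay within the margin, 0.6 kcal/mol. 12.3 kcal/mol less 1.5 kcal/mol leaves 10.8 kcal/mol; computed: 10.7 kcal/mol; the gap, 0.1 kcal/mol, lies inside the margin. On the same geometries the more reliable ωB97M-V/def2-TZVP gives this step an electronic barrier of 22.2 kcal/mol.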